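`O=[S:7]1(=O)[CH2:1][CH:6]=[CH:5][C:3](C2CCC2)=[CH:10][CH2:2]1>>O=[S:7]=O.C1CC(/[C:3](=[CH:5]/[CH:6]=[CH2:1])[CH:10]=[CH2:2])C1`

`O=[S:7]1(=O)[CH2:1][CH:6]=[CH:5][C:3](c2ccc(Cl)cc2)=[CH:10][CH2:2]1>>O=[S:7]=O.Clc1ccc(/[C:3](=[CH:5]/[CH:6]=[CH2:1])[CH:10]=[CH2:2])cc1`

Read from left to right, both reactions drawn here are of one class: each is a cheletropic loss of sulfur dioxide from a 2,7-dihydrothiepine 1,1-dioxide to a hexa-1,3,5-triene whose middle double bond is cis along the chain.

Both the cyclobutyl member and the 4-chlorophenyl member start from the same kind of molecule: a seven-membered ring of six carbon atoms and one sulfur atom, with two oxygen atoms on the sulfur. Going round the ring from S7, the methylene carbon C1 comes next, then C6 and C5, joined by a double bond, then C3 and C10, joined by another double bond, and then the methylene carbon C2, which is bonded to S7. In both reactions two bonds break, C1-S7 and C2-S7, and S7 departs with its two oxygen atoms. The six carbon atoms stay linked as a chain. Along that chain, C1-C6, C5-C3 and C10-C2 each rise to a double bond, and C6-C5 and C3-C10 each drop to a single bond. The one group that is changed stands on C3: a cyclobutyl group in the cyclobutyl member, a 4-chlorophenyl group in the 4-chlorophenyl member. C3 carries neither of the breaking bonds and is bonded to neither C1 nor C2: C10 stands between C3 and C2, and C5 and C6 stand between C3 and C1. The products are sulfur dioxide and the open triene, which keeps the group on C3, at one end of the double bond C5-C3.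

The barriers are told in electronic energy, in the gas phase; which barrier is the lower is said only for gaps over 1.0 kcal/mol; a barrier means, for both members, the height above the reactant at its lowest located minimum; both levels are asked on one set of geometries, optimised at B3LYP-D3(BJ)/def2-SVP.

At M06-2X/def2-TZVP the barrier is 35.8 kcal/mol for the cyclobutyl member and 37.3 kcal/mol for the 4-chlorophenyl member; the cyclobutyl member's is the lower by 1.5 kcal/mol.

The cyclobutyl member's barrier stands at 38.6 kcal/mol and the 4-chlorophenyl member's at 40.1 kcal/mol at ωB97M-V/def2-TZVP: the cyclobutyl member has the lower one, by 1.5 kcal/mol.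

The change from M06-2X/def2-TZVP to ωB97M-V/def2-TZVP moves the cyclobutyl member's barrier by +2.8 kcal/mol and the 4-chlorophenyl member's by +2.8 kcal/mol; the gap, the 4-chlorophenyl member's barrier less the cyclobutyl member's, stays at +1.5 kcal/mol: no move, to the tenth.

Across 128 counted pairs of 92 reactions in this class, by size, the median move is 2.8 kcal/mol for a barrier and 0.1 kcal/mol for a gap, and eight gaps of ten move by 0.2 kcal/mol or less; 71 of the pairs have a gap that is called at M06-2X/def2-TZVP: at ωB97M-V/def2-TZVP the order is kept in 66 of these, turned round in none and too close to call in 5; this pair is among those counted.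

Turning to a further pair of the class, the gap at M06-2X/def2-TZVP stands for the gap at ωB97M-V/def2-TZVP, give or take 0.2 kcal/mol in eight cases of ten; a single barrier is another matter: its median move, 2.8 kcal/mol, is at least twice the gap's, 0.1 kcal/mol; the 0.2 kcal/mol comes from the spread of the gaps' moves and holds nothing of the error of either level.

This pair's own move of the gap, 0.0 kcal/mol, lies within the 0.2 kcal/mol of eight in ten; the cyclobutyl member has the lower barrier at M06-2X/def2-TZVP and at ωB97M-V/def2-TZVP alike: the order holds.

How often such an estimate holds was counted on some computed cases of the class; for further cases it may hold less often.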